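The bonds to be made and broken stand in the labelled reaction `C[C:6](C)=[CH:3][CH2:4][O:2][S@:5](=O)c1cccc(Cl)c1>>C[C:6](C)([CH:3]=[CH2:4])[S:5](=O)(c1cccc(Cl)c1)=[O:2]`: C6-S5 forms and C4-O2 breaks. As drawn, from left to right, this step is a [2,3] rearrangement of an allyl sulfinate to an allyl sulfone. The reactant `C[C:6](C)=[CH:3][CH2:4][O:2][S@:5](=O)c1cccc(Cl)c1` is a sulfinate ester in which S5 has three neighbours: a doubly bonded oxygen, a chlorophenyl group with the chlorine meta to sulfur, and O2, which links S5 to the carbon chain. It is drawn with a defined configuration at S5. The chain begins at C4, a methylene carbon bonded to O2 and to C3. C3 bears one hydrogen and is joined by a double bond to C6, and C6 carries two methyl groups and no hydrogen. The product `[CH2:4]=[CH:3][C:6](C)(C)[S:5](=O)(=[O:2])c1cccc(Cl)c1` is a sulfone in which S5 has four neighbours: O2 and a second oxygen, both doubly bonded and drawn alike, the chlorophenyl group, and C6. No configuration is marked at S5 in this structure. C6 now carries S5, C3 and the two methyl groups, while C3 and C4 make up a vinyl group with C4 as its methylene end. C6-C3 drops to a single bond, C3-C4 rises to a double bond, and O2-S5 rises to a double bond. At the saddle point the reacting atoms C6, C3, C4, O2 and S5 form a ring of five atoms. The zero of every barrier is the reactant at its lowest located minimum; nothing was optimised in a solvent model: the gas-phase geometries are kept, and the energy in such a model is computed on them as they are; the barriers told here are electronic energies, all at B3LYP-D3(BJ)/def2-SVP. The barrier of this step is 35.7 kcal/mol in the gas phase, 33.4 kcal/mol in a conductor-like polarizable continuum model of toluene; that makes a shift of -2.3 kcal/mol. Taking the 98 counted steps of the class together, eight of ten shifts lie from -2.4 kcal/mol to -1.4 kcal/mol, around a median of -1.7 kcal/mol; this step, itself not counted, lies within that span. As for a further step of this class, the barrier in the conductor-like model of toluene is estimated as the one in the gas phase less 1.7 kcal/mol, plus or minus 0.7 kcal/mol (so far does the span reach from its median); the margin takes up the spread of the shift: how near a continuum model comes to a real solvent is another matter. With this step's own numbers the rule reads 35.7 kcal/mol less 1.7 kcal/mol, or 34.0 kcal/mol; in the conductor-like model of toluene the calculation finds 33.4 kcal/mol; the gap, 0.6 kcal/mol, lies inside the margin; without the 1.7 kcal/mol of the rule the gap is 2.3 kcal/mol.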